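`C[N+:1](C)([C@@H:5](C1CC1)[CH:4]=[CH2:6])[O-:9]>>C[N:1](C)[O:9][CH2:6]/[CH:4]=[CH:5]\C1CC1`

`COC(OC)[C@H:5]([CH:4]=[CH2:6])[N+:1](C)(C)[O-:9]>>COC(OC)/[CH:5]=[CH:4]\[CH2:6][O:9][N:1](C)C`

The pair shown is made of two reactions of a single class: each time, from left to right as drawn, a [2,3]-Meisenheimer rearrangement of an allylic amine oxide.

Both reactions share the same working parts: a positively charged nitrogen, N1, carrying two methyl groups and a negatively charged oxygen, O9, plus a three-carbon allyl chain. In that chain C5 is bound to N1 and to C4, and C4 is double-bonded to the terminal methylene carbon C6. This amine oxide is the left-hand side of the cyclopropyl member and of the dimethoxymethyl member. The right-hand side of each is a neutral molecule with no formal charges, in which O9 links N1 to C6. For both members, C6-O9 is a new bond and C5-N1 is lost. C6-C4 drops to a single bond, and C4-C5 rises to a double bond. The one change from member to member is the group on C5: cyclopropyl in the cyclopropyl member, dimethoxymethyl in the dimethoxymethyl member. On the left-hand side that group sits directly on C5, an atom whose bonds change, the carbon that holds N1. On the right-hand side it sits on C5 at one end of the C4-C5 double bond, with C4 between it and C6.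

Which member has the lower, that is the more negative, reaction energy is said only for differences above 1.0 kcal/mol; for both members the reaction energy is taken between the reactant and the product, each at its lowest located minimum, right-hand side less left-hand side; what is compared throughout is the reaction energy at B3LYP-D3(BJ)/def2-SVP in the gas phase; the four numbers rest on the structures optimised at B3LYP-D3(BJ)/def2-SVP, on which the harmonic frequencies are computed at the same level; each free energy is that of ideal gases at 1 atm and 298.15 K.

In electronic energy the cyclopropyl member shows a reaction energy of -16.7 kcal/mol, the dimethoxymethyl member one of -16.1 kcal/mol; with a difference of 0.6 kcal/mol no lower member is named.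

The cyclopropyl member has a reaction energy of -18.1 kcal/mol in free energy, the dimethoxymethyl member one of -16.8 kcal/mol; the difference comes to 1.3 kcal/mol, and the lower value belongs to the cyclopropyl member.

The difference, the dimethoxymethyl member's reaction energy less the cyclopropyl member's, is itself a reaction energy: that of a formal exchange, the dimethoxymethyl member's reaction run forwards and the cyclopropyl member's run backwards.

Between electronic energy and free energy the shifts in reaction energy are -1.4 kcal/mol for the cyclopropyl member, -0.7 kcal/mol for the dimethoxymethyl member; the difference was +0.6 kcal/mol and becomes +1.3 kcal/mol: a change of 0.7 kcal/mol.

In this class, where 128 pairs of 81 reactions are counted, the median shift of a reaction energy is 1.8 kcal/mol in size, the median change of a difference 0.4 kcal/mol; eight in ten differences change by 0.8 kcal/mol or less; a lower member is named in electronic energy in 81 pairs; in free energy that member stays lower in 70, gives way in none, and the call is too close in 11; this pair was itself counted for the class.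

For one more pair from the class, estimate the difference in free energy by the one in electronic energy; eight times out of ten the two lie within 0.8 kcal/mol; the ranking is kept in 70 of 81 ranked pairs; a difference changes by 0.4 kcal/mol in the median, a reaction energy on its own shifts by 1.8 kcal/mol: at least twice as much; the 0.8 kcal/mol reflects how the differences scatter, not how accurate the harmonic treatment is.

Held against that rule, this pair's difference changes by 0.7 kcal/mol, within the rule's 0.8 kcal/mol; the call is too close in electronic energy; in free energy the lower reaction energy belongs to the cyclopropyl member.

How often such an estimate holds was counted on some computed cases of the class; for further cases it may hold less often.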